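The forecaster could see the drawn structures, the list of bonds that change, and the method to be used; it could see no energy, no length and no bond order. The reactant `C=[CH:7][N:3](C)[CH2:6][NH:1]O` carries a vinyl group and a methyl group on N3, and a methylene carbon, C6, joins N3 to the hydroxylamine nitrogen N1. The products are `C[N:3]=[CH2:6]` and `C=[CH:7][NH:1]O`. Read off the drawings, N1-C7 forms, N3-C7 breaks, C6-N1 breaks, and C6-N3 rises to a double bond. The four reacting atoms N1, C6, N3 and C7 form a ring of four atoms at the transition state.

From this the forecaster reasoned that a four-centre shift of this kind should suffer from poor overlap. It reasoned that the lone pairs on N1 and N3 could ease the exchange only in part. The forecaster thought that neither the methyl group nor the vinyl group would offer strong stabilisation, so it expected a high barrier. The forecaster assumed that bond making and bond breaking would be coupled, and it concluded that the transition state would be central. Both breaking bonds were expected to be stretched well beyond their normal lengths. The forecaster judged N1 to be the better leaving partner, so it expected C6-N1 to be somewhat more stretched than N3-C7.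

The geometry of the saddle point comes next. In the reactant minimum the optimised structure has N3-C7 at 1.39 Å at the reactant end of the path, and the same bond appears as N3-C7 at 1.81 Å at the transition state. The forecast of 1.95 Å for N3-C7 was 0.14 Å too long, which counts as a hit. The other breaking bond starts from C6-N1 at 1.46 Å at the reactant end of the path and is found as C6-N1 at 1.53 Å at the transition state. On this distance, the forecast of 2.05 Å for C6-N1 was 0.52 Å too long. The two can be set side by side: N3-C7 at the transition state, 1.81 Å, is longer than C6-N1, 1.53 Å. The forecast that C6-N1 would be the more stretched of the two does not hold. The forming bond is N1-C7 at 1.54 Å at the transition state, against N1-C7 at 1.39 Å at the product end of the path.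

How far each bond has come is a question for the bond orders; the charges are IAO charges and the bond orders are of Wiberg's kind, in the IAO basis. By this count N1-C7 has made 72% of its change in bond order at the transition state, and N3-C7 has made 54% of its change in bond order. For the remaining bond, C6-N1 has made 15% of its change in bond order. The calculation also finds C6-N3 with a bond order of 1.09. Along the path the bonds change in one stage, and along the path C6-N1 lags behind N3-C7. The spread among the bonds is expressed by a synchronicity of 0.66 at the transition state, and on average the three forming and breaking bonds stand at 47% of their change in bond order at the transition state. Regarding the place of the saddle point on the path, the blind forecast that the transition state would be central holds: the saddle point is central.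

The energies remain. As a convention, what follows is electronic energy at B3LYP-D3(BJ)/def2-SVP in the gas phase wherever nothing else is named, with each barrier counted from the minimum at the reactant end of the path. Between the two ends the computed profile has a reaction energy of 22.0 kcal/mol in electronic energy between the minima at the two ends of the path at B3LYP-D3(BJ)/def2-SVP in the gas phase. The climb to the saddle point comes out as a barrier of 74.3 kcal/mol in electronic energy above the minimum at the reactant end of the path at B3LYP-D3(BJ)/def2-SVP in the gas phase. The blind forecast of 42.0 kcal/mol for the barrier in electronic energy above the minimum at the reactant end of the path at B3LYP-D3(BJ)/def2-SVP in the gas phase was 32.3 kcal/mol too low.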